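A: The forecaster's first thought was of an acyl transfer within one molecule. Look at `O=[CH:7][N+:4]#[C:9][NH:8][O-:6]`: the formyl carbon C7 sits on N4, which carries the formal positive charge, and O6 at the other end of the chain carries the formal negative one.

B: And the product is `O=[CH:7][O:6][NH:8][C:9]#[N:4]`, without formal charges. The bond C7-O6 forms and the bond C7-N4 breaks. What did the forecaster make of the two partners?

A: The forecaster reasoned that a carbonyl carbon bound to a positively charged nitrogen should be a strong electrophile. It reasoned that the oxide on O6 should be a strong and unhindered nucleophile. The forecaster thought of the step as one that cancels the charges, and it expected a large release of energy.

B: What would that mean for the barrier?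

A: The forecaster concluded that the barrier should be low. It thought that the main cost would be geometric, namely the bending of the nearly linear unit at N4 and C9 that should be needed to bring O6 within reach of C7. No electronic reluctance was expected.

B: And where along the way would the saddle point lie?

A: The forecaster argued from the expected release of energy that the transition state should be early and should look like the reactant. The bond from C7 to N4 was expected to be stretched only somewhat. The contact between C7 and O6 was expected to be still long.

B: Then to the optimised geometries. Where does the breaking bond begin?

A: The calculation finds a C7-N4 distance of 1.41 Å at the reactant end of the path. At the saddle point the same pair of atoms shows a C7-N4 distance of 1.83 Å at the transition state. On this stretch, the forecast of 1.65 Å for C7-N4 was 0.18 Å too short.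

B: What about the oxygen side?

A: The optimised saddle point has a C7-O6 distance of 2.17 Å. The forecast of 2.05 Å for C7-O6 was 0.12 Å too short, which counts as a hit. For reference, the finished ester bond appears as a C7-O6 distance of 1.35 Å at the product end of the path.

B: Lengths are one measure. How far have the bonds come in electronic terms?

A: A convention is needed here: by bond order is meant the Wiberg bond order in the IAO basis, by charge the IAO charge, at B3LYP-D3(BJ)/def2-SVP. With that settled, the saddle point carries C7-N4 with a bond order of 0.47 at the transition state and C7-O6 with a bond order of 0.31. In terms of progress, C7-N4 stands at 56% of its change in bond order, and C7-O6 stands at 27% of its change in bond order.

B: Do the two neighbouring bonds take part?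

A: The computed structure has C9-N4 with a bond order of 2.27 and N8-O6 with a bond order of 1.06.

B: And the average over the two bonds that form and break?

A: The two forming and breaking bonds have made 41% of their change in bond order on average. Concerning the place of the saddle point, the blind forecast that the transition state would be early does not hold: the transition state is central.

B: Does the path pause anywhere?

A: In the calculation, the path runs in one stage.

B: Now the energies. Under which convention do you quote them?

A: Here it is: unless something else is named, an energy here is an electronic energy at ωB97M-V/def2-TZVP on geometries from B3LYP-D3(BJ)/def2-SVP in the gas phase, and a barrier is counted from the minimum at the reactant end of the path. Between the two ends, the calculation yields a reaction energy in electronic energy between the minima at the two ends of the path at ωB97M-V/def2-TZVP//B3LYP-D3(BJ)/def2-SVP in the gas phase that comes to -47.4 kcal/mol.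

B: How high is the climb, and does the answer depend on the functional?

A: On the geometry's own functional the molecule faces a barrier of 30.8 kcal/mol in electronic energy above the minimum at the reactant end of the path at B3LYP-D3(BJ)/def2-SVP in the gas phase. A second functional returns a barrier of 28.7 kcal/mol in electronic energy above the minimum at the reactant end of the path at M06-2X/def2-TZVP//B3LYP-D3(BJ)/def2-SVP in the gas phase. The reference value is a barrier of 27.4 kcal/mol in electronic energy above the minimum at the reactant end of the path at ωB97M-V/def2-TZVP//B3LYP-D3(BJ)/def2-SVP in the gas phase.

B: And set against that value?

A: The blind forecast of 12.0 kcal/mol for the barrier in electronic energy above the minimum at the reactant end of the path at ωB97M-V/def2-TZVP//B3LYP-D3(BJ)/def2-SVP in the gas phase was 15.4 kcal/mol too low.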